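`O=[C:6]=[CH:9]Cl.CCC[CH:2]=[O:7]`

Start with the groups as drawn: C9 carries a chlorine and C2 carries a propyl chain, and you can read both off this reaction: `O=[C:6]=[CH:9]Cl.CCC[CH:2]=[O:7]>>CCC[C@@H:2]1[C@@H:9](Cl)[C:6](=O)[O:7]1`. As drawn, from left to right, this step is a [2+2] cycloaddition of a ketene with a carbonyl compound to a beta-lactone. What are the two molecules on the left? You have chloroketene, whose C9 bears one hydrogen beside the chlorine and is double-bonded to C6, and butanal, whose aldehyde carbon C2 bears one hydrogen and is double-bonded to O7. What stands on the right? One molecule, a four-membered lactone ring of three carbons and one oxygen. Which bonds are new? C9-C2 forms and C6-O7 forms. Which are gone? C9-C6 drops to a single bond, and C2-O7 drops to a single bond. And what sits at the reacting atoms? C9 and C2 are stereocentres in the product, each with its configuration drawn, and C6 is the lactone carbonyl carbon.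

One set of geometries, optimised at B3LYP-D3(BJ)/def2-SVP, serves both levels; electronic energies in the gas phase are used throughout; reaction energies are differences between the separate, relaxed molecules of the two sides. This step's reaction energy reads -32.6 kcal/mol at B3LYP/def2-SVP and -37.1 kcal/mol at B3LYP-D3(BJ)/def2-SVP; the shift is -4.5 kcal/mol. Over 383 counted steps of this class, the shift has a median of -5.6 kcal/mol, eight of ten from -7.2 kcal/mol to -4.3 kcal/mol; this step is among those counted and lies inside that span. For a further step of this class, take 5.6 kcal/mol off the value at B3LYP/def2-SVP, and the result estimates its reaction energy at B3LYP-D3(BJ)/def2-SVP, usually to within 1.6 kcal/mol, as far as that span reaches from the median; it is the shift's spread that the margin measures: how near either level comes to the true value is another matter. Worked on this step, -32.6 kcal/mol less 5.6 kcal/mol makes -38.2 kcal/mol, where B3LYP-D3(BJ)/def2-SVP gives -37.1 kcal/mol, a gap of 1.1 kcal/mol, inside the margin.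

How often such an estimate holds was counted on some computed cases of the class; for further cases it may hold less often.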